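`COC(C[C:1]#[CH:6])OC.C[S:8][OH:7]`

One group changes, and I start there. The alkyne carbon C1 carries a methylene in both reactions. In one alkyne that methylene bears a dimethoxymethyl group: `COC(C[C:1]#[CH:6])OC`. In the other it bears a tert-butoxy group: `CC(C)(C)OC[C:1]#[CH:6]`. The partner stays the same, `C[S:8][OH:7]`.

I write out the dimethoxymethyl reaction: `COC(C[C:1]#[CH:6])OC.C[S:8][OH:7]>>COC(C/[CH:1]=[CH:6]/[S@:8](C)=[O:7])OC`. The tert-butoxy reaction uses the same labels: `CC(C)(C)OC[C:1]#[CH:6].C[S:8][OH:7]>>CC(C)(C)OC/[CH:1]=[CH:6]/[S@:8](C)=[O:7]`.

Now I read the labels. H7 sits on O7 in the partner and ends on C1. C1-H7 forms. C6 is the terminal alkyne carbon, and C6-S8 forms there. O7-H7 breaks. That makes two bonds forming and one breaking, in both reactions. O7 stays bonded to S8 in the product, where that bond, single in the partner, is drawn double. C1-C6 is a triple bond in the alkyne and is drawn double in the product.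

Where does the change sit? The methylene is bonded to C1, an atom that gains a bond. The varied group hangs on that methylene, so it stands one atom removed from the reacting atoms. It touches none of them directly.

That leaves me with open questions. What happens to the barrier? How far has each bond come at the transition state? Do the charges on the reacting atoms differ? Where does each step end? I take them in that order.

Now the energies. Barriers are counted from the separated molecules; unless something else is named they are given in electronic energy, in the gas phase, at ωB97M-V/def2-TZVP//B3LYP-D3(BJ)/def2-SVP.

I look at the barrier of each member. In the calculation, going from the tert-butoxy member to the dimethoxymethyl member raises the barrier in electronic energy above the separated molecules at ωB97M-V/def2-TZVP//B3LYP-D3(BJ)/def2-SVP in the gas phase by 2.3 kcal/mol, from 12.8 kcal/mol to 15.1 kcal/mol.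

Next I go to the transition states. Charges are IAO charges and bond orders are Wiberg bond orders in the IAO basis, at B3LYP-D3(BJ)/def2-SVP.

I begin with C1-H7, the new bond at the carbon that carries the methylene. How far has it come, set against O7-H7, the bond that gives up H7, in the dimethoxymethyl member? The calculation finds that O7-H7 and C1-H7 are about equally far along at the transition state of the dimethoxymethyl member.

Then I turn to C6-S8, at the other alkyne carbon. Where does it stand against O7-H7 in the tert-butoxy member? Here C6-S8 is further along than O7-H7 at the transition state of the tert-butoxy member.

Now I set the two saddle points side by side. What about overall progress, the charges on the five reacting atoms, and how evenly the bonds change? For these, the two members are about the same in the mean share of their change in bond order that the three forming and breaking bonds have made, the charge on C1, the charge on C6, the charge on S8, the charge on O7, the charge on H7 and the synchronicity, all at the transition state.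

I move on to the end of the path. Both products carry the new bonds at C1 and C6. How do the two steps end? As computed, the reaction energy in electronic energy between the separate, relaxed molecules of the two sides at ωB97M-V/def2-TZVP//B3LYP-D3(BJ)/def2-SVP in the gas phase for the tert-butoxy member, -34.2 kcal/mol, is lower than that for the dimethoxymethyl member, -31.2 kcal/mol.

One more look at the barriers of the two members remains. The calculation has it that the barrier in electronic energy above the separated molecules at B3LYP-D3(BJ)/def2-SVP in the gas phase for the tert-butoxy member, 6.3 kcal/mol, is lower than that for the dimethoxymethyl member, 9.1 kcal/mol.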